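The one bond that has to be made in `CCCc1cn[c:8]([N:5]=[N+:6]=[N-:1])[n:2]c1>>CCCc1cn[c:8]2[n:5][n:6][n:1][n:2]2c1` is N2-N1, and the drawing shows none that has to be broken. N2 is a ring nitrogen bonded to C8. N1 is the terminal nitrogen of the chain C8, N5, N6, N1. As the chain bends round and its end meets the ring, C8-N5 gains double-bond character in the product as drawn. The propyl group is drawn alike on both sides. The product carries a new five-membered ring fused to the six-membered one.

As drawn, from left to right, this step is an azide-tetrazole ring closure.

A sceptic asks two things of this closure before accepting any figure for it. How high is the saddle point between the open and the closed structure? And when someone quotes "the barrier", which barrier is meant? An energy means nothing until its kind, its zero and its level are named. From here on, what follows is electronic energy at ωB97M-V/def2-TZVP on geometries from B3LYP-D3(BJ)/def2-SVP in the gas phase, with each barrier counted from the reactant at its lowest located minimum, wherever nothing else is named.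

On that footing, the closure has a barrier of 24.0 kcal/mol in electronic energy above the reactant at its lowest located minimum at ωB97M-V/def2-TZVP//B3LYP-D3(BJ)/def2-SVP in the gas phase. That figure treats the nuclei as standing still, and vibrations exist at both ends of the path. What happens once they are counted? With zero-point energy included, the calculation has a barrier of 23.4 kcal/mol in electronic energy with zero-point energy above the reactant at its lowest located minimum at ωB97M-V/def2-TZVP//B3LYP-D3(BJ)/def2-SVP in the gas phase.

Thermal terms are the next thing to ask about. In enthalpy, the step shows a barrier of 22.8 kcal/mol in enthalpy above the reactant at its lowest located minimum at ωB97M-V/def2-TZVP//B3LYP-D3(BJ)/def2-SVP in the gas phase. The same comparison can be made at the geometry level: the barrier, counted from the reactant at its lowest located minimum, falls by 1.2 kcal/mol when enthalpy takes the place of electronic energy at B3LYP-D3(BJ)/def2-SVP in the gas phase.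

What does a free energy say, with the vibrations treated as harmonic? The saddle point stands at a barrier of 24.4 kcal/mol in free energy (harmonic, 1 atm) above the reactant at its lowest located minimum at ωB97M-V/def2-TZVP//B3LYP-D3(BJ)/def2-SVP in the gas phase.

A harmonic entropy can be questioned for the soft vibrations, and there is a second treatment to test it. The treatment of low modes after Grimme places each vibration's entropy between that of a harmonic oscillator and that of a free rotor, the softer vibrations lying nearer the rotor, while zero-point energy and enthalpy stay harmonic. Under this treatment the calculation arrives at a barrier of 24.1 kcal/mol in free energy (low modes after Grimme, 1 atm) above the reactant at its lowest located minimum at ωB97M-V/def2-TZVP//B3LYP-D3(BJ)/def2-SVP in the gas phase.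

One choice remains open, the standard state. For the harmonic treatment, the step has a barrier of 24.4 kcal/mol in free energy (harmonic, 1 M) above the reactant at its lowest located minimum at ωB97M-V/def2-TZVP//B3LYP-D3(BJ)/def2-SVP in the gas phase. For the treatment after Grimme, it has a barrier of 24.1 kcal/mol in free energy (low modes after Grimme, 1 M) above the reactant at its lowest located minimum at ωB97M-V/def2-TZVP//B3LYP-D3(BJ)/def2-SVP in the gas phase.

Where does the closure lead, once the saddle point is passed? The step has a 0.3 kcal/mol reaction energy in electronic energy between the minima at the two ends of the path at ωB97M-V/def2-TZVP//B3LYP-D3(BJ)/def2-SVP in the gas phase. The geometry level gives a 5.6 kcal/mol reaction energy in electronic energy between the minima at the two ends of the path at B3LYP-D3(BJ)/def2-SVP in the gas phase.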